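`Br[C:4]#[N+:5][O-:8].O=[N+]([O-])/[CH:7]=[CH:2]/C1CC1`

Bonds to make: C4-C2 forms and O8-C7 forms, the two new bonds of this step. Nothing has to break outright: C2-C7 drops to a single bond, and C4-N5 drops from a triple to a double bond. The whole change, labels on: `Br[C:4]#[N+:5][O-:8].O=[N+]([O-])/[CH:7]=[CH:2]/C1CC1>>O=[N+]([O-])[C@H:7]1[O:8][N:5]=[C:4](Br)[C@@H:2]1C1CC1`.

One molecule is `[O-][N+]#CBr`, labelled `Br[C:4]#[N+:5][O-:8]`. Reading along it, bromine sits on C4, C4 is triple-bonded to N5, N5 carries a formal plus, and O8, at the other end of the chain, carries a formal minus. There are four heavy atoms in all, and C4 has no hydrogen.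

The other molecule is `O=[N+]([O-])/C=C/C1CC1`, labelled `O=[N+]([O-])/[CH:7]=[CH:2]/C1CC1`. It is an alkene drawn trans, with one hydrogen on each of C7 and C2. C7 carries the nitro group. C2 carries the cyclopropyl group, a three-membered carbon ring. Neither group has a bond that changes as drawn.

The product is `O=[N+]([O-])[C@H]1ON=C(Br)[C@@H]1C1CC1`, labelled `O=[N+]([O-])[C@H:7]1[O:8][N:5]=[C:4](Br)[C@@H:2]1C1CC1`. Going round its five-membered ring: C7, O8, N5, C4, C2, and back to C7. The ring holds one double bond, between C4 and N5, and a single bond between N5 and O8. The formal charges on N5 and O8 are gone. The bromine stays on C4, outside the ring. The nitro group stays on C7, which now has the ring oxygen O8 as a neighbour. The cyclopropyl group stays on C2, which now sits between C4 and C7. The nitro-bearing carbon and the cyclopropyl-bearing carbon remain neighbours. C7 and C2 each keep their hydrogen, and both are drawn as stereocentres in the product.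

As drawn, this reaction is a 1,3-dipolar cycloaddition of a nitrile oxide to an alkene; a card of that class is counted over 40 such reactions that we have computed ourselves, each with a path that joins its two ends; all of them pair a nitrile oxide with an (E)-1,2-disubstituted alkene, and have 10 to 12 non-hydrogen atoms in all. A barrier counts from the separated molecules; all energies are electronic, at ωB97M-V/def2-TZVP//B3LYP-D3(BJ)/def2-SVP in the gas phase. From 8.7 kcal/mol to 15.9 kcal/mol run the middle eight tenths of the card's barriers; the median of all is 12.3 kcal/mol. The card's test on itself: each member is left out in turn and given the median of the others; the mean absolute error is 3.2 kcal/mol, and 22% of the estimates lie within two kcal/mol. The card's estimate for this reaction, made without it, comes to 12.8 kcal/mol. The calculation gives a barrier of 11.6 kcal/mol. This barrier lies inside the span in which eight of ten of the card's barriers lie. The estimate came out 1.2 kcal/mol too high, a miss smaller than the card's mean error of 3.2 kcal/mol. At the saddle point, for C4-C2 eight of ten of the card's reactions have 2.09 Å to 2.25 Å, the card estimates 2.19 Å, and the calculation gives 2.18 Å; for O8-C7 eight of ten of the card's reactions have 2.24 Å to 2.38 Å, the card estimates 2.31 Å, and the calculation gives 2.32 Å. By how far its bonds have changed, this is an early transition state.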